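Read the two reactants as drawn, `COC[C:7](=[O:2])[Si:6](C)(C)C` and `C[Si:6](C)(C)[C:7](=[O:2])c1cccc(C#N)c1`. Each has a trimethylsilyl group on a carbonyl carbon. That silicon is Si6, the carbon is C7 and the oxygen is O2. The third substituent on C7 is a methoxymethyl group in one reactant and a 3-cyanophenyl group in the other.

What happens to them? In `COC[C:7](=[O:2])[Si:6](C)(C)C>>COC[C:7][O:2][Si:6](C)(C)C` and in `C[Si:6](C)(C)[C:7](c1cccc(C#N)c1)=[O:2]>>C[Si:6](C)(C)[O:2][C:7]c1cccc(C#N)c1` the silyl group moves from carbon to oxygen. Si6-C7 breaks, Si6-O2 forms and C7-O2 drops to a single bond.

Where does the change sit? The varied group stands directly on C7, a reacting atom that gives up its bond to Si6 in this step.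

What should such a group do? The forecaster reasoned that C7 would take on carbene character. The forecaster expected a ring on C7 to stabilise that centre by conjugation. It expected the meta cyano group to add inductive assistance. The forecaster judged the ether oxygen of the methoxymethyl group to be too far from C7 to conjugate. The forecaster expected the 3-cyanophenyl member to have the lower barrier, and it guessed a size for the gap.

The level is ωB97M-V/def2-TZVP//B3LYP-D3(BJ)/def2-SVP in the gas phase and the energies are given in electronic energy, unless something else is named; a barrier is counted from the reactant at its lowest located minimum. On the direction of the effect, the blind forecast that the 3-cyanophenyl member would have the lower barrier holds: the barrier in electronic energy above the reactant at its lowest located minimum at ωB97M-V/def2-TZVP//B3LYP-D3(BJ)/def2-SVP in the gas phase for the methoxymethyl member, 32.1 kcal/mol, is higher than that for the 3-cyanophenyl member, 29.5 kcal/mol. The blind forecast of 4.0 kcal/mol for the gap by which the 3-cyanophenyl member would lie below the other, both barriers taken in electronic energy above the reactant at its lowest located minimum at ωB97M-V/def2-TZVP//B3LYP-D3(BJ)/def2-SVP in the gas phase, came out 1.4 kcal/mol too large, which counts as a hit. Read from one member to the other, the barrier in electronic energy above the reactant at its lowest located minimum at ωB97M-V/def2-TZVP//B3LYP-D3(BJ)/def2-SVP in the gas phase of the methoxymethyl member lies 2.6 kcal/mol above that of the 3-cyanophenyl member.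

How far have the bonds at Si6 come at each transition state? By bond order is meant the Wiberg bond order in the IAO basis, by charge the IAO charge, at B3LYP-D3(BJ)/def2-SVP. Across the members, the two members are about the same in the share of its change in bond order that Si6-O2 has made, the share of its change in bond order that Si6-C7 has made, the charge on Si6 and the charge on O2, all at the transition state. On the position along the path, the transition state is central in both members.

What of the atom that carries the varied group? The methoxymethyl member has C7 with a charge of 0.04 e at the transition state of the methoxymethyl member, and the 3-cyanophenyl member has C7 with a charge of 0.02 e at the transition state of the 3-cyanophenyl member.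

Where does the step end? Each product has C7 with two neighbours, its group and O2. For these two products, the reaction energy in electronic energy between the separate, relaxed molecules of the two sides at ωB97M-V/def2-TZVP//B3LYP-D3(BJ)/def2-SVP in the gas phase for the methoxymethyl member, 24.5 kcal/mol, is higher than that for the 3-cyanophenyl member, 21.7 kcal/mol.

Beside these stands a second pair of barriers: the barrier in electronic energy above the reactant at its lowest located minimum at B3LYP-D3(BJ)/def2-SVP in the gas phase for the 3-cyanophenyl member, 36.2 kcal/mol, is lower than that for the methoxymethyl member, 39.7 kcal/mol.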